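Start by reading the groups off the drawing, and you will see them at once: in `CC(=O)[CH:4]=[N+:7]=[N-:2].CS(=O)(=O)/[CH:9]=[CH:8]/C>>CC(=O)[C@@H:4]1[N:7]=[N:2][C@H:8](C)[C@H:9]1S(C)(=O)=O`, an acetyl group sits on C4, a methylsulfonyl group sits on C9 and a methyl group sits on C8. As drawn, from left to right, this step is a 1,3-dipolar cycloaddition of a diazo compound to an alkene. What is each molecule on the left? The diazo compound is a short chain of three atoms: C4 is double-bonded to N7, and N7 is double-bonded to the end atom N2. Where are its formal charges? N7 carries the positive one and N2 the negative one. The alkene has its double bond between C9 and C8, and its methylsulfonyl and methyl groups are drawn trans across that bond. And on the right? You find one molecule, a ring of five atoms running C4, N7, N2, C8, C9, with no formal charges. Which bonds are new? C4-C9 forms and N2-C8 forms. Which bonds are gone? The double bond C4-N7 drops to a single bond, and C9-C8 drops to a single bond. In the ring, C4, C8 and C9 each carry one hydrogen and are drawn as stereocentres. Electronic energies in the gas phase are used throughout; both levels are run on one set of geometries, from B3LYP-D3(BJ)/def2-SVP; a reaction energy is the difference between the separate, relaxed molecules of the two sides. At B3LYP/def2-SVP this step's reaction energy is -23.5 kcal/mol; at B3LYP-D3(BJ)/def2-SVP it is -33.2 kcal/mol, a shift of -9.7 kcal/mol. Within the class, over 719 counted steps, the shift has a median of -7.8 kcal/mol, eight of ten from -9.7 kcal/mol to -6.3 kcal/mol; among those counted, this step lies at the lower end of that span. With a further step of this class in hand, the reaction energy at B3LYP-D3(BJ)/def2-SVP is estimated as the one at B3LYP/def2-SVP less 7.8 kcal/mol, with a margin of 1.9 kcal/mol (how far the span above reaches from its median); that margin is on the change of level alone. Worked on this step, -23.5 kcal/mol less 7.8 kcal/mol makes -31.3 kcal/mol, against -33.2 kcal/mol at B3LYP-D3(BJ)/def2-SVP; 1.9 kcal/mol apart, inside the margin.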